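Let us put the step on the board: `O=C1CC[N+:6](=[CH2:7])[N-:2]1.Brc1ccc([C:9]#[CH:4])cc1>>O=C1CC[N:6]2[CH2:7][CH:4]=[C:9](c3ccc(Br)cc3)[N:2]12`. Two bonds have to form, C7-C4 and N2-C9. Nothing breaks outright as drawn, but C7-N6 drops to a single bond, and C4-C9, a triple bond on the left, ends as a double bond on the right. Look at the partners. The five-membered ring on the left carries a positive N6 and a negative N2, and C7 is a methylene end on N6. In the other molecule, C4 carries the hydrogen and C9 carries the bromophenyl ring. The product holds two five-membered rings that share a nitrogen-nitrogen bond.

The step drawn here, read from left to right, is a 1,3-dipolar cycloaddition of an azomethine imine to an alkyne.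

So what do we mean when we ask how high this barrier is? We have one saddle point and several possible numbers. How far apart do they stand when we change the kind of energy, and how far when we change the level of theory?

We fix our convention before we quote anything. Here the level is ωB97M-V/def2-TZVP//B3LYP-D3(BJ)/def2-SVP in the gas phase, energies are told in electronic energy and a barrier is measured from the separated molecules, save where something else is named. On that footing the calculation finds a barrier of 8.9 kcal/mol in electronic energy above the separated molecules at ωB97M-V/def2-TZVP//B3LYP-D3(BJ)/def2-SVP in the gas phase.

Now we walk through the kinds of energy, one at a time. Zero-point energy comes in next, and the step shows a barrier of 9.7 kcal/mol in electronic energy with zero-point energy above the separated molecules at ωB97M-V/def2-TZVP//B3LYP-D3(BJ)/def2-SVP in the gas phase. We can also write this as a shift on the geometry's side of the board: at B3LYP-D3(BJ)/def2-SVP in the gas phase, electronic energy with zero-point energy in place of electronic energy moves the barrier, counted from the separated molecules, by 0.8 kcal/mol: the two values count as about the same. Enthalpy is our next stop, where we write down a barrier of 9.4 kcal/mol in enthalpy above the separated molecules at ωB97M-V/def2-TZVP//B3LYP-D3(BJ)/def2-SVP in the gas phase. At B3LYP-D3(BJ)/def2-SVP in the gas phase, enthalpy in place of electronic energy moves the barrier, counted from the separated molecules, by 0.5 kcal/mol: the two values count as about the same.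

Free energy gets a line of its own, and the step has a barrier of 21.9 kcal/mol in free energy (harmonic, 1 atm) above the separated molecules at ωB97M-V/def2-TZVP//B3LYP-D3(BJ)/def2-SVP in the gas phase. At B3LYP-D3(BJ)/def2-SVP in the gas phase, free energy (harmonic, 1 atm) in place of electronic energy raises the barrier, counted from the separated molecules, by 13.0 kcal/mol. Next we turn to the low modes, and the calculation places a barrier of 23.0 kcal/mol in free energy (low modes after Grimme, 1 atm) above the separated molecules at ωB97M-V/def2-TZVP//B3LYP-D3(BJ)/def2-SVP in the gas phase.

The standard state of a free energy names the reference to which every species is referred, and for dissolved species that reference is a fixed concentration of each. On the molar standard state, the harmonic treatment brings a barrier of 20.0 kcal/mol in free energy (harmonic, 1 M) above the separated molecules at ωB97M-V/def2-TZVP//B3LYP-D3(BJ)/def2-SVP in the gas phase. The low-mode treatment on that standard state brings a barrier of 21.1 kcal/mol in free energy (low modes after Grimme, 1 M) above the separated molecules at ωB97M-V/def2-TZVP//B3LYP-D3(BJ)/def2-SVP in the gas phase.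

Now we leave the geometries alone and change only the level of theory. The barrier in electronic energy above the separated molecules in the gas phase, always with the saddle point and the minima on both sides as optimised at B3LYP-D3(BJ)/def2-SVP, comes to 3.0 kcal/mol at B3LYP-D3(BJ)/def2-SVP, 2.0 kcal/mol at B3LYP-D3(BJ)/6-31G(d), 10.0 kcal/mol at M06-2X/def2-TZVP, 5.7 kcal/mol at PBE0-D3(BJ)/def2-TZVP and 8.9 kcal/mol at ωB97M-V/def2-TZVP. We take the shifts one by one, each against the level of the geometries. With B3LYP-D3(BJ)/def2-SVP as the reference, B3LYP-D3(BJ)/6-31G(d)//B3LYP-D3(BJ)/def2-SVP moves the barrier, counted from the separated molecules, by no more than 1.0 kcal/mol, in electronic energy in the gas phase: the two values count as about the same. With B3LYP-D3(BJ)/def2-SVP as the reference, PBE0-D3(BJ)/def2-TZVP//B3LYP-D3(BJ)/def2-SVP gives a barrier, counted from the separated molecules, that is 2.7 kcal/mol higher, in electronic energy in the gas phase. With B3LYP-D3(BJ)/def2-SVP as the reference, M06-2X/def2-TZVP//B3LYP-D3(BJ)/def2-SVP gives a barrier, counted from the separated molecules, that is 7.0 kcal/mol higher, in electronic energy in the gas phase.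

That leaves the far end of the path, where the ring has closed. The step has a reaction energy of -49.1 kcal/mol in electronic energy between the minima at the two ends of the path at ωB97M-V/def2-TZVP//B3LYP-D3(BJ)/def2-SVP in the gas phase. The path shows a reaction energy of -49.0 kcal/mol in electronic energy between the minima at the two ends of the path at B3LYP-D3(BJ)/def2-SVP in the gas phase.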